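`C[c:5]1[n:6][n:3][cH:2][n:4][n:1]1.CC(C)[C:9]#[CH:7]>>CC(C)[C:9]1=[CH:7][C@@:5]2(C)[N:6]=[N:3][C@@H:2]1[N:4]=[N:1]2`

`C[c:5]1[n:6][n:3][cH:2][n:4][n:1]1.[CH:7]#[CH:9]>>C[C@@:5]12[N:6]=[N:3][C@@H:2]([N:4]=[N:1]1)[CH:9]=[CH:7]2`

Read from left to right, both reactions drawn here are of one class: each is a Diels-Alder reaction of an azine with an alkyne.

The isopropyl member and the hydrogen member differ at one position: C9 of the alkyne carries an isopropyl group in the isopropyl member and a hydrogen atom in the hydrogen member. The azine is the same in both, a six-membered ring of four nitrogen and two carbon atoms, in the ring order C5, N6, N3, C2, N4, N1. C5 bears a methyl group and C2 a hydrogen atom. The alkyne adds across these two ring carbons: C5-C7 forms and C2-C9 forms. No bond breaks as drawn. In the ring, C5-N1, C5-N6, N4-C2 and N3-C2 drop to single bonds, and N1-N4 and N6-N3 rise to double bonds. C7-C9, a triple bond in the alkyne, is a double bond in the product. C7 carries a hydrogen atom in each member. The changed group sits directly on a reacting atom, C9, the alkyne carbon that bonds to C2. Each product is bicyclic: C5 and C2 are its bridgeheads, linked by three bridges of two atoms each, N6 and N3, N1 and N4, C7 and C9.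

Either member's barrier starts from the separated molecules; the numbers compared are barriers at B3LYP-D3(BJ)/def2-SVP in the gas phase; both kinds of energy rest on the geometries computed at B3LYP-D3(BJ)/def2-SVP, and the harmonic frequencies are computed there too; no lower barrier is named where the two lie within 1.0 kcal/mol; a zero-point-corrected energy holds the electronic energy and the zero-point energy of the harmonic vibrations.

In electronic energy, the isopropyl member has a barrier of 12.7 kcal/mol and the hydrogen member one of 14.2 kcal/mol; the isopropyl member's is the lower by 1.5 kcal/mol.

For the isopropyl member the barrier in the zero-point-corrected energy is 13.9 kcal/mol, for the hydrogen member it is 15.6 kcal/mol; between the two lies a gap of 1.7 kcal/mol, the isopropyl member being the lower.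

Between electronic energy and the zero-point-corrected energy the two barriers move by +1.2 kcal/mol (the isopropyl member) and +1.4 kcal/mol (the hydrogen member); the gap between the two, counted as the hydrogen member's barrier less the isopropyl member's, changes from +1.5 kcal/mol to +1.7 kcal/mol, by 0.2 kcal/mol.

With 100 pairs of 84 reactions of this class counted, a gap moves by 0.2 kcal/mol in the median where a barrier moves by 1.2 kcal/mol (sizes alone), and by 0.3 kcal/mol or less in eight pairs of ten; 46 of the pairs have a gap that is called in electronic energy: in the zero-point-corrected energy the order is kept in 46 of these, turned round in none and too close to call in none; this pair is one of those counted.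

As for a further pair of this class, the gap in the zero-point-corrected energy is estimated as the gap in electronic energy, plus or minus 0.3 kcal/mol in eight cases of ten; the barriers themselves move at least twice as far: 1.2 kcal/mol in the median against 0.2 kcal/mol; the 0.3 kcal/mol comes from the spread of the gaps' moves and says nothing of the error of the harmonic treatment.

With 0.2 kcal/mol, the move of this pair's gap lies within the allowance of 0.3 kcal/mol; and the order stands: the lower barrier is the isopropyl member's in electronic energy and in the zero-point-corrected energy.

How often such an estimate holds was counted on some computed cases of the class; for further cases it may hold less often.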